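Which bonds must be made and broken, named by their named atoms, when the two molecules on the left of `C[N:5]=[C:8]=Nc1ccccc1F.C[C:7](=[O:3])[OH:9]>>C[NH:5]/[C:8](=N/c1ccccc1F)[O:3][C:7](C)=[O:9]` become the single molecule on the right?

As drawn, from left to right, this step is an addition of a carboxylic acid to a carbodiimide over a ring of six, giving the O-acylisourea.

Two bonds have to be made, N5-H9 and C8-O3, and one has to be broken, O9-H9. On the left stand two molecules. The first is the carbodiimide, with C8 as its central carbon and N5 as one of its two nitrogens. N5 carries a methyl group; the other nitrogen carries a benzene ring with a fluorine on the ring carbon next to the point of attachment. The second is the carboxylic acid, in which C7 carries a methyl group, O3 is the doubly bonded oxygen and O9 is the hydroxyl oxygen that holds H9. On the right stands one molecule, the O-acylisourea. N5 and C8 are neighbours, so the two new bonds stand at the two ends of one carbon-nitrogen double bond of the carbodiimide, and N5-C8 drops to a single bond. O3, the acid's former doubly bonded oxygen, is the oxygen that joins C8, and O3-C7 drops to a single bond. O9, stripped of H9, becomes the carbonyl oxygen of the product: C7-O9 rises to a double bond.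

The level is B3LYP-D3(BJ)/def2-SVP in the gas phase, for geometries and harmonic frequencies too; both reaction energies are taken between the separate, relaxed molecules of the two sides, the reactant side's energy being taken off the product side's; in this class two molecules become one; 298.15 K, every species an ideal gas at 1 atm; the entropy term means minus the temperature times the entropy of the product side less that of the reactant side, so lost entropy shows as a plus. This step's reaction energy: -22.3 kcal/mol in electronic energy, -5.2 kcal/mol in free energy; the correction is +17.1 kcal/mol. By itself the entropy term is +15.0 kcal/mol: of two molecules' translation and rotation only one molecule's is left in the product; the rest of the correction, +2.1 kcal/mol, is zero-point energy and thermal enthalpy. Taking every class together, over 30,148 computed steps in which two molecules become one, none larger than 28 non-hydrogen atoms, the middle one of the corrections is +18.1 kcal/mol; four in five stay between +16.0 kcal/mol and +19.8 kcal/mol; so the rule by the count of molecules reads, for a step of no known class: its electronic reaction energy plus 18.1 kcal/mol, with 2.1 kcal/mol as the margin. The margin is too narrow for some kinds of joining, though, whose correction is only about 15 kcal/mol. +15.3 kcal/mol is the median correction of 71 counted steps of this one class; four in five of them lie from +14.6 kcal/mol to +16.4 kcal/mol; this step's own correction lies over that range. On a further step of the class the estimate of the reaction energy in free energy is its electronic reaction energy plus 15.3 kcal/mol, with a margin of 1.1 kcal/mol (how far that range reaches from its median: at least four in five of the counted steps stay within that margin); it is the correction's spread that the margin measures: how accurate the reaction energy is at this level is another matter. Worked on this step, the rule by the count of molecules gives -4.2 kcal/mol; the calculation has -5.2 kcal/mol; the two lie 1.0 kcal/mol apart, inside the count's margin of 2.1 kcal/mol. With the class's median instead, -22.3 kcal/mol plus 15.3 kcal/mol makes -7.0 kcal/mol, 1.8 kcal/mol away from the computed -5.2 kcal/mol, outside the class's margin of 1.1 kcal/mol; of the two the rule by the count of molecules lands nearer.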